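Start with what the drawing can vouch for. In `C[Si](C)(C)[N:6]=[N+:4]=[N-:8].CCOC[C:1]#[CH:2]>>CCOC[c:1]1[n:6]([Si](C)(C)C)[n:4][n:8][cH:2]1` the azide `C[Si](C)(C)[N:6]=[N+:4]=[N-:8]` meets the alkyne `[CH:2]#[C:1]COCC`. N6 carries the silyl group, C1 carries the ether chain and C2 carries a hydrogen. N6-C1 and N8-C2 are the two bonds that form. The other member, `C[Si](C)(C)[N:6]=[N+:4]=[N-:8].COCC[C:1]#[CH:2]>>COCC[c:1]1[n:6]([Si](C)(C)C)[n:4][n:8][cH:2]1`, has the same azide and a different alkyne, `C#CCCOC`.

What exactly has been changed? The chain on C1: the ethoxy member has one methylene between C1 and the ether oxygen, and the methoxymethyl member has two. The chain hangs on an atom that gains a bond, yet the oxygen itself is among none of the reacting atoms. Can an oxygen placed there reach the barrier at all?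

The forecaster reasoned that neither chain would conjugate with the triple bond. It argued that the nearer oxygen would pull on the alkyne by induction, and that the remoter oxygen would exert a weaker pull. The forecaster thought that the nearer oxygen could also make a small electrostatic contact in the transition structure, while the remoter oxygen would reach it only at a cost. The forecaster expected the ethoxy member to have the lower barrier, and it also guessed a size for the gap.

Here the level is ωB97M-V/def2-TZVP//B3LYP-D3(BJ)/def2-SVP in the gas phase, energies are told in electronic energy and a barrier is measured from the separated molecules, save where something else is named. On the order of the two barriers, the blind forecast that the ethoxy member would have the lower barrier holds: the barrier in electronic energy above the separated molecules at ωB97M-V/def2-TZVP//B3LYP-D3(BJ)/def2-SVP in the gas phase for the methoxymethyl member, 23.2 kcal/mol, is higher than that for the ethoxy member, 20.3 kcal/mol. The blind forecast of 1.2 kcal/mol for the gap by which the ethoxy member would lie below the other, both barriers taken in electronic energy above the separated molecules at ωB97M-V/def2-TZVP//B3LYP-D3(BJ)/def2-SVP in the gas phase, came out 1.7 kcal/mol too small, which counts as a hit.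

What, then, separates the two members in plain terms? The barrier in electronic energy above the separated molecules at ωB97M-V/def2-TZVP//B3LYP-D3(BJ)/def2-SVP in the gas phase of the ethoxy member lies 2.9 kcal/mol below that of the methoxymethyl member.

A gap alone says nothing about how each transition state is built, and that has to be looked at next. The terms need fixing before any bond is judged: the bond orders are of Wiberg's kind, in the IAO basis and the charges are IAO charges, at B3LYP-D3(BJ)/def2-SVP. The chain stands on C1. The bonds to ask about are N6-C1 and its partner N8-C2. At the transition state of the ethoxy member, N8-C2 and N6-C1 are about equally far along, and at the transition state of the methoxymethyl member, N8-C2 and N6-C1 are about equally far along. How far along the path do these saddle points lie? The transition state is early in both members.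

Do the two members part anywhere, bond by bond and atom by atom? The two members are about the same in the share of its change in bond order that N6-C1 has made, the share of its change in bond order that N8-C2 has made, the charge on N6, the charge on N8 and the charge on C2, all at the transition state. At C1, which carries the chain, the charge on C1 at the transition state of the ethoxy member, -0.04 e, is more negative than that at the transition state of the methoxymethyl member, -0.01 e.

Where does each step end? The reaction energy in electronic energy between the separate, relaxed molecules of the two sides at ωB97M-V/def2-TZVP//B3LYP-D3(BJ)/def2-SVP in the gas phase for the ethoxy member, -70.2 kcal/mol, is lower than that for the methoxymethyl member, -67.9 kcal/mol.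

One check on the barriers remains, with the energies taken at the geometry's own level: the barrier in electronic energy above the separated molecules at B3LYP-D3(BJ)/def2-SVP in the gas phase for the ethoxy member, 12.7 kcal/mol, is lower than that for the methoxymethyl member, 16.4 kcal/mol.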